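In the step `COC(=O)c1ccc(C[CH2:9][C:4](=O)[CH:1]=[N+:6]=[N-:8])cc1>>COC(=O)c1ccc(C[CH2:9][CH:1]=[C:4]=O)cc1.[N:6]#[N:8]`, the reacting atoms lie at the end of a side chain on a benzene ring: the carbonyl carbon C4 stands between the methylene carbon C9 and C1, and C1 carries one hydrogen and the diazo group, whose inner nitrogen N6 is bonded to C1 and whose terminal nitrogen is N8. As drawn, from left to right, this step is a Wolff rearrangement. The reactant `COC(=O)c1ccc(C[CH2:9][C:4](=O)[CH:1]=[N+:6]=[N-:8])cc1` is a diazo ketone with a formal positive charge on N6 and a formal negative charge on N8. Its chain runs from C4 through C9 and a second methylene carbon to the ring, and a methyl ester group stands para to the chain on that ring. There are two molecules on the product side. One, `COC(=O)c1ccc(C[CH2:9][CH:1]=[C:4]=O)cc1`, is a ketene that bears the same methyl ester group. The other, `[N:6]#[N:8]`, is dinitrogen, built from N6 and N8, with no formal charges. C1-N6 breaks, and N6-N8, drawn double in the reactant, is drawn triple in the product. C9 passes from C4 to C1: C9-C4 breaks, and C9-C1 is the new bond. C4-C1 rises to a double bond. In the product, C1 has C9 in the place of N6, and C4 has two neighbours, C1 and the oxygen, with a double bond to each. C1 lies in the chain between C9 and C4, and C4 stands at the chain end. A reaction energy is the difference between the separate, relaxed molecules of the two sides; electronic energies in the gas phase are used throughout; both levels are run on one set of geometries, from B3LYP-D3(BJ)/def2-SVP. This step's reaction energy is -20.7 kcal/mol at B3LYP-D3(BJ)/def2-SVP and -31.8 kcal/mol at ωB97M-V/def2-TZVP, a shift of -11.1 kcal/mol. Over 110 counted steps of this class, the shift has a median of -11.2 kcal/mol, eight of ten from -12.1 kcal/mol to -10.9 kcal/mol; this step, one of those counted, lies inside that span. For a further step in this class, the class's rule gives that step's reaction energy at ωB97M-V/def2-TZVP as the one at B3LYP-D3(BJ)/def2-SVP less 11.2 kcal/mol, usually to within 0.9 kcal/mol (how far that span reaches from its median); it is the shift's spread that the margin measures: how near either level comes to the true value is another matter. Worked on this step, -20.7 kcal/mol less 11.2 kcal/mol makes -31.9 kcal/mol, where ωB97M-V/def2-TZVP gives -31.8 kcal/mol; the two values lie 0.1 kcal/mol apart, inside the margin.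

How often such an estimate holds was counted on some computed cases of the class; for further cases it may hold less often.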